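Each partner carries a trifluoromethyl group directly on a reacting carbon, as the drawing shows: `O=c1o[c:2](C(F)(F)F)[cH:9][cH:4][cH:3]1.FC(F)(F)[C:7]#[CH:6]>>O=C1O[C@@:2]2(C(F)(F)F)[CH:9]=[CH:4][C@@H:3]1[CH:6]=[C:7]2C(F)(F)F`. The step drawn here, read from left to right, is a Diels-Alder reaction of a 2-pyrone with an alkyne. The pyrone is a six-membered ring made up of one ring oxygen, a carbonyl carbon next to that oxygen, and the four carbons C2, C9, C4 and C3. C2 is bonded to the ring oxygen and to the trifluoromethyl group, and it bears no hydrogen. C3, at the other end of the four-carbon stretch, is bonded to the carbonyl carbon and bears one hydrogen. C9 and C4, between them, bear one hydrogen each. On the alkyne, C7 carries the trifluoromethyl group and C6 carries a hydrogen. The labels pair the ends: C2-C7 forms and C3-C6 forms in the same step. The two carbons with trifluoromethyl groups thus become neighbours, and the two carbons with hydrogens are joined at the other end. Inside the pyrone ring, C4-C9 rises to a double bond, and C3-C4 and C9-C2 each drop to a single bond. C6-C7, the triple bond of the alkyne, drops to a double bond. What is new in the product is a six-membered carbon ring with two double bonds, spanned by the old ring oxygen and carbonyl carbon as a two-atom bridge. C2 now bears the bridge oxygen, its trifluoromethyl group and two ring carbons, and C3 bears the carbonyl carbon, its hydrogen and two ring carbons. Both barriers are electronic energies in the gas phase, counted from the separated molecules, on geometries from B3LYP-D3(BJ)/def2-SVP. Between B3LYP/def2-SVP and B3LYP-D3(BJ)/def2-SVP this step's barrier moves by -9.2 kcal/mol: from 27.2 kcal/mol to 18.0 kcal/mol. In its class, 163 steps computed alike, the same change comes to -9.9 kcal/mol in the median and to between -11.0 kcal/mol and -8.7 kcal/mol in eight of ten: this step lies inside that span. Add the class's median to a barrier at B3LYP/def2-SVP: in eight of ten or more of these steps the sum lay within 1.2 kcal/mol of the barrier at B3LYP-D3(BJ)/def2-SVP; on a next step of the class allow for as much. This step's own sum, 17.3 kcal/mol, misses its barrier at B3LYP-D3(BJ)/def2-SVP by 0.7 kcal/mol: within the allowance; with nothing added the two barriers lie 9.2 kcal/mol apart; this step is itself among the 163 steps counted.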